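`C=C(N)[N:5](C)[CH3:9]`

Question: how does the shift of H9 from C9 to N5 in `C=C(N)[N:5](C)[CH3:9]` run along its path, where does the transition state lie, and how high is the barrier?

The answer begins with the structures as drawn. N5 is a neutral nitrogen with three substituents: the methyl group that contains C9 and H9, a second methyl group, and a vinyl carbon that also bears an amino group and a terminal methylene. C9 is bonded to N5 and, apart from that, to hydrogen atoms alone. In the product `C=C(N)[N@@H+:5]([CH2-:9])C` the nitrogen N5 has four substituents and a formal positive charge, and C9 has a formal negative charge. Two bonds change: C9-H9 breaks and N5-H9 forms. The atoms C9 and N5 are direct neighbours, so H9 moves from one atom to the adjacent one.

From these structures the forecaster reasoned that H9 would be shared between C9 and N5 in a single three-membered arrangement. It expected no intermediate and no hidden second phase. The forecaster argued that the acute angle at the migrating hydrogen should make the passage costly. It thought that the bond from carbon to hydrogen would be strong and unpolarized, and that the product with its separated charges would lie well above the neutral amine with nothing around it to stabilise the charges. The forecaster judged that sharing of the N5 lone pair with the vinyl group would make N5 less willing to take up H9, and that the negative carbon would get no help from its surroundings. With the product so high, the transition state was expected to look like the product. The forecaster reasoned that the hydrogen would have to move away from carbon before coming within bonding distance of nitrogen, so that C9-H9 should change ahead of N5-H9.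

Now the path itself. Two conventions apply throughout: energies are given in electronic energy at B3LYP-D3(BJ)/def2-SVP in the gas phase, unless something else is named, and a barrier is counted from the minimum at the reactant end of the path, and bond orders are Wiberg bond orders in the IAO basis. The place to look is H9 between its two partners: at 27% of the stretch of the path in which the bonds change the electronic energy at B3LYP-D3(BJ)/def2-SVP in the gas phase is 69.3 kcal/mol above the minimum at the reactant end of the path, with N5-H9 at 1.35 Å (bond order 0.19), C9-H9 at 1.22 Å (0.73). Where is the top? In the calculation, the transition state comes at 64% of the stretch of the path in which the bonds change. The climb to it is a barrier in electronic energy above the minimum at the reactant end of the path at B3LYP-D3(BJ)/def2-SVP in the gas phase that comes to 86.1 kcal/mol. Beside it stands a barrier in electronic energy above the minimum at the reactant end of the path at ωB97M-V/def2-TZVP//B3LYP-D3(BJ)/def2-SVP in the gas phase that comes to 84.1 kcal/mol. On the height of the climb, the blind forecast of 72.0 kcal/mol for the barrier in electronic energy above the minimum at the reactant end of the path at B3LYP-D3(BJ)/def2-SVP in the gas phase was 14.1 kcal/mol too low. The blind forecast that the transition state would be late holds: judged by how far the bond changes have come, the transition state is late.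

Beyond the top the same two distances are the thing to watch, now on the product side: at 79% of the stretch of the path in which the bonds change the electronic energy at B3LYP-D3(BJ)/def2-SVP in the gas phase is 84.5 kcal/mol above the minimum at the reactant end of the path, with N5-H9 at 1.06 Å (bond order 0.72), C9-H9 at 1.61 Å (0.15). As to the number of stages, the blind forecast that the path would run in one stage holds: the path runs in one stage.

What remains is the sequence of the two bond changes. The computed path shows that C9-H9 reaches half of its change at 49% of the stretch of the path in which the bonds change, while N5-H9 reaches half of its change at 51% of that stretch. Concerning this sequence, the blind forecast that C9-H9 would change before N5-H9 along the path stays open: the calculation does not settle it.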